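`[Pd+:1](<-[OH:5][B-:6](O)(O)[c:3]1sccc1)([c:4]1c(C#N)ncc(C(=O)N)n1)<-[P:2](C1CCCCC1)(c1ccccc1-c1c(cccc1OC)OC)C1CCCCC1`

Next to Pd1 sit a pyrazinyl ring, held through C4 and bearing a cyano group and a carboxamide group, and the hydroxyl oxygen O5 of a borate, whose B6 holds a thienyl ring through C3 along with further hydroxyl groups. The step to be judged is this one: `[Pd+:1](<-[OH:5][B-:6](O)(O)[c:3]1sccc1)([c:4]1c(C#N)ncc(C(=O)N)n1)<-[P:2](C1CCCCC1)(c1ccccc1-c1c(cccc1OC)OC)C1CCCCC1>>[Pd:1]([c:3]1sccc1)([c:4]1nc(cnc1C#N)C(N)=O)(<-[P:2](C1CCCCC1)(c1c(cccc1)-c1c(cccc1OC)OC)C1CCCCC1)<-[OH:5][B:6](O)O` Pd1 carries dimethoxybiphenylyl dicyclohexylphosphine through P2. The drawing shows a transmetalation from boron to palladium. C3 leaves B6 for Pd1. A neural network potential named OrbMol v2 supplied both energies and geometries. At the start C3 is bound to B6 and already reaches the fourth site on Pd1.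

The forecaster reasoned that the start was a tight internal ion pair, with positive charge on palladium and negative charge on boron, and that the bridging oxygen left little to reorganise. The step looked like a slide of C3 from boron onto palladium within a ring already set up. The thienyl ring was judged a good nucleophile whose pi system could support a partly bridging carbon at the saddle point, and the electron-withdrawing pyrazinyl group was taken to make the metal more electrophilic. Placing C3 opposite the phosphine was counted as a mild penalty and the bulk of the ligand as a modest one, and on this reasoning the forecaster committed to a low barrier. The end, neutral at both centres, was thought to be strongly rewarded in the gas phase for losing its charge separation and gaining a true metal to carbon bond, though the weak donation from neutral boric acid and the lost bond between boron and carbon were held to temper that gain. The saddle point was placed early to central, with the breaking bond stretched moderately and the forming bond already near its final length.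

Energies are gas-phase electronic energy, measured from the starting form, if nothing else is said. The step takes a climb of 8.6 kcal/mol in electronic energy to the saddle point. The barrier is that of a single starting conformer. For the barrier in electronic energy the guess stood at 9.0 kcal/mol, 0.4 kcal/mol too high. The calculation returns a barrier of 7.6 kcal/mol in free energy at 298 K, low modes after Grimme and a barrier of 14.2 kcal/mol in electronic energy for the way back. The second minimum sits 5.6 kcal/mol below the first in electronic energy. In free energy at 298 K the end lies at -6.8 kcal/mol against the start. The forecast of -17.0 kcal/mol for the end minus the start in electronic energy came out 11.4 kcal/mol too low. The potential approximates ωB97M-V with def2-TZVPD. Around Pd1, C3 faces P2 and O5 faces C4 in the transition structure. Pd1-C3 is 2.37 Å before the step, 2.16 Å at the transition state and 2.04 Å after the step. The guess of 2.18 Å for the forming bond at the transition state proved 0.02 Å too long. C3-B6 goes from 1.66 Å before the step to 2.03 Å at the saddle. The guess for the breaking bond at the saddle point, 1.85 Å, lay 0.18 Å too short. Pd1-O5 goes from 2.10 Å before the step to 2.12 Å at the transition state. Before the step Pd1-C4 is 1.97 Å, at the transition state 1.97 Å, after the step 1.96 Å. Pd1-P2 stands at 2.30 Å at the saddle point, against 2.26 Å before the step and 2.36 Å after the step. The angle P2-Pd1-C3 goes from 169° in the transition structure to 173° after the step. No further arrangement of the groups round palladium was computed.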